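The reactant, `C/[NH+:3]=[C-:1]/[CH2:5][C:4](C)(C)N`, is a chain. C1 carries a formal negative charge and is drawn with a double bond to N3, which bears a hydrogen, a methyl group and the formal positive charge. On its other side C1 is bonded to the methylene carbon C5. C5 in turn is bonded to C4, a carbon with two methyl groups and an amino group. C4 has no hydrogen of its own.

What has changed in the product, `C[NH:3][C:1](=[CH2:5])[C:4](C)(C)N`? C4, with its two methyl groups and its amino group, is now attached to C1, and C5 is a terminal methylene group. So C4-C5 breaks and C4-C1 forms. In the drawing, N3-C1 drops to a single bond and C1-C5 rises to a double bond, and both formal charges are gone. The hydrogen count on every atom is the same on both sides; only the carbon group has changed its place.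

What shape does this give the saddle point? C4 has to be within reach of both C5 and C1, which are themselves bonded, so the three reacting atoms form a ring of three.

How far is C4 from its two neighbours there? The calculation gives lengths of 2.42 Å for C4-C5 and 2.30 Å for C4-C1 at the transition state.

Distances alone do not say how much bonding is left or gained. For that, by bond order is meant the Wiberg bond order in the IAO basis, by charge the IAO charge, at B3LYP-D3(BJ)/def2-SVP on the data set's geometries. The three-membered ring shows a C4-C5 bond order of 0.29 at the transition state and a C4-C1 bond order of 0.28.

Which of the two bonds has come further in its own change? The calculation finds that C4-C5 stands at 70% of its change in bond order, and that C4-C1 stands at 28% of its change in bond order. At the transition state, C4-C1 is less advanced than C4-C5.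

Where does that place the saddle point between the two sides? By the computed bond orders, on average the two forming and breaking bonds stand at 49% of their change in bond order at the transition state, and the saddle point is central.

What has become of the bonds around C1? The calculation gives an N3-C1 bond order of 1.30 at the transition state and a C1-C5 bond order of 1.56.

How is charge spread over the ring of three? The calculation puts a charge of 0.22 e on C4, beside a charge of -0.22 e on C1 and a charge of -0.33 e on C5.

Now the energies can be asked for. One convention comes ahead of them: what follows is electronic energy at B3LYP-D3/TZVP in the gas phase wherever nothing else is named, with each barrier counted from the reactant as the data set optimised it on its own. The RGD1 data set gives the energies, at B3LYP-D3/TZVP; ours, on the set's geometries, are the bond orders and charges, at B3LYP-D3(BJ)/def2-SVP; the set assigned the saddle point to this reaction with a trained classifier, and it reports no path followed from it at a DFT level. The data set lists this step in the opposite direction: the side told here as the reactant is the one that it lists as the product, and the barrier told here is counted from the data set's own energies of the saddle point and of that side.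

How high is the saddle point? The calculation gives a barrier in electronic energy at B3LYP-D3/TZVP in the gas phase (above the reactant as the data set optimised it on its own) that comes to 41.9 kcal/mol.

How do the charged chain and the neutral product compare? The calculation gives a reaction energy of -31.8 kcal/mol in electronic energy at B3LYP-D3/TZVP in the gas phase (between the molecules of the two sides, each as the data set optimised it on its own).

What does the way back cost? For the reverse reaction the calculation gives a 73.7 kcal/mol reverse barrier in electronic energy at B3LYP-D3/TZVP in the gas phase (above the product as the data set optimised it on its own).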